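`CCC/[N:8]=[C:3](\C)[CH:6]=[C:5](C)[CH3:1]`

Question: how does H1 pass from C1 to N8 in `CCC/[N:8]=[C:3](\C)[CH:6]=[C:5](C)[CH3:1]>>CCC[NH:8]/[C:3](C)=[CH:6]\[C:5](C)=[CH2:1]`, and what does the passage cost in energy?

Answer: N8 carries the propyl group and is doubly bonded to C3. C3 carries a methyl group and is singly bonded to C6, which bears one hydrogen and is doubly bonded to C5. C5 carries a methyl group of its own besides C1, the methyl carbon that holds H1. Read along the chain, the atoms run C1, C5, C6, C3, N8, so H1 has to go from one end of this chain to the other. H1-C1 breaks and H1-N8 forms. C1-C5 and C6-C3 rise to double bonds, while C5-C6 and C3-N8 drop to single bonds. In the drawn product N8 holds the former H1, the propyl group and C3, and C1 is a methylene end.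

As drawn, from left to right, this step is a [1,5] sigmatropic shift of hydrogen from a methyl group, cis to the imine carbon and facing the lone pair of nitrogen, to the nitrogen of a 1-azadiene, giving a dienamine.

The forecaster reasoned that the shift should run as a single concerted event in one stage with no intermediate. It argued that nitrogen as the receiving atom should ease the transfer compared with an all-carbon shift. It expected the partial loss of conjugation at the midpoint to make the transfer costly. The forecaster judged that the product should be a little less stable than the reactant, and it reasoned that the transition state should sit near the middle of the path. The forecaster expected the breaking of H1-C1 and the forming of H1-N8 to run together.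

Unless something else is named, barriers are counted from the minimum at the reactant end of the path and given in electronic energy, in the gas phase, at B3LYP-D3(BJ)/def2-SVP. The bond orders are of Wiberg's kind, in the IAO basis.

Take H1 with its two partners, N8 and C1: the point at 26% of the stretch of the path in which the bonds change has an electronic energy at B3LYP-D3(BJ)/def2-SVP in the gas phase of 15.2 kcal/mol above the minimum at the reactant end of the path, with 1.63 Å for H1-N8 (bond order 0.15), 1.14 Å for H1-C1 (0.76).

Where does the transition state lie? The transition state is reached at 44% of the stretch of the path in which the bonds change. The blind forecast that the transition state would be central holds: at the transition state the two forming and breaking bonds stand, on average, at 52% of their change in bond order; under 40% counts as early and over 60% as late, so it is central; the per cent of the stretch measures something else, the place on the way.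

The climb comes out as a 27.6 kcal/mol barrier above the minimum at the reactant end of the path, in electronic energy at ωB97M-V/def2-TZVP//B3LYP-D3(BJ)/def2-SVP in the gas phase. On the path itself the calculation finds a 23.6 kcal/mol barrier above the minimum at the reactant end of the path, in electronic energy at B3LYP-D3(BJ)/def2-SVP in the gas phase. The blind forecast of 33.0 kcal/mol for the barrier in electronic energy above the minimum at the reactant end of the path at B3LYP-D3(BJ)/def2-SVP in the gas phase was 9.4 kcal/mol too high.

And how do H1-C1 and H1-N8 compare at that saddle point? At the transition state, H1-C1 and H1-N8 are about equally far along. The sequence of the two bonds: the blind forecast that the two bonds would change together along the path is left without a verdict here. The forecast that the path would run in one stage holds: along the path the bonds change in one stage.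

The next place to look at is H1 between N8 and C1: the point at 75% of the stretch of the path in which the bonds change has an electronic energy at B3LYP-D3(BJ)/def2-SVP in the gas phase of 12.5 kcal/mol above the minimum at the reactant end of the path, with 1.04 Å for H1-N8 (bond order 0.79), 1.78 Å for H1-C1 (0.10).

From the point at 75% of that stretch the energy has 10.5 kcal/mol yet to fall to the minimum at the product end of the path. The calculation gives a 2.0 kcal/mol reaction energy between the minima at the two ends of the path, in electronic energy at B3LYP-D3(BJ)/def2-SVP in the gas phase.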